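`COC(=O)c1ccc([CH2:5][CH2:1][Se@:3](C)=[O:7])cc1`

Notes to self on this step, starting from the drawing. C5 carries the aromatic ring, with the ester group para to it, and also H5. Its neighbour C1 is a methylene end bonded to Se3. Se3 carries a methyl group and O7, so the oxygen and the hydrogen that has to reach it sit on opposite ends of the chain. The whole step as drawn: `COC(=O)c1ccc([CH2:5][CH2:1][Se@:3](C)=[O:7])cc1>>COC(=O)c1ccc([CH:5]=[CH2:1])cc1.C[Se:3][OH:7]`

Reading the two sides, H5 leaves C5 and ends up on O7, so H5-O7 forms and H5-C5 breaks. C1-Se3 breaks as well, C5-C1 rises to a double bond, and Se3-O7 drops to a single bond. The right side holds the alkene with its ester group and a small selenium fragment with the methyl group, O7 and H5. The step drawn here, read from left to right, is a selenoxide syn elimination.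

The saddle point and the minima on both sides were optimised at B3LYP-D3(BJ)/def2-SVP in gas phase. Every other level here is a single point on those structures. So there are two things to pin down for this one saddle point. What does each other level do to the barrier, and by how much? How high is the barrier at each level?

Unless something else is named, an energy here is an electronic energy at B3LYP-D3(BJ)/def2-SVP in the gas phase, and a barrier is counted from the reactant at its lowest located minimum.

Shifts come first, beginning with the dispersion term: at B3LYP-D3(BJ)/def2-SVP, in electronic energy, the D3(BJ) dispersion term moves the barrier, counted from the reactant at its lowest located minimum, by 0.9 kcal/mol, which counts as about the same. The next single point has a different basis set, and set against B3LYP-D3(BJ)/def2-SVP, B3LYP/6-31G(d)//B3LYP-D3(BJ)/def2-SVP raises the barrier, counted from the reactant at its lowest located minimum, by 1.8 kcal/mol, both in electronic energy in the gas phase (this shift includes the effect of dropping the dispersion correction). The remaining single point closes the round, and set against B3LYP-D3(BJ)/def2-SVP, M06-2X/6-31G(d)//B3LYP-D3(BJ)/def2-SVP raises the barrier, counted from the reactant at its lowest located minimum, by 5.2 kcal/mol, both in electronic energy in the gas phase.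

Now the barriers, in that same order. The level of the geometry itself has a 17.7 kcal/mol barrier in electronic energy above the reactant at its lowest located minimum at B3LYP-D3(BJ)/def2-SVP in the gas phase. Next to it stands a 16.8 kcal/mol barrier in electronic energy above the reactant at its lowest located minimum at B3LYP/def2-SVP//B3LYP-D3(BJ)/def2-SVP in the gas phase. The single point with the other basis set gives a 19.5 kcal/mol barrier in electronic energy above the reactant at its lowest located minimum at B3LYP/6-31G(d)//B3LYP-D3(BJ)/def2-SVP in the gas phase. The round ends with a 22.9 kcal/mol barrier in electronic energy above the reactant at its lowest located minimum at M06-2X/6-31G(d)//B3LYP-D3(BJ)/def2-SVP in the gas phase.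

What about the two sides of the reaction, and does the sign of their energy difference stay the same from level to level? The geometry's own level has a reaction energy of 1.5 kcal/mol in electronic energy between the separate, relaxed molecules of the two sides at B3LYP-D3(BJ)/def2-SVP in the gas phase. Alongside it comes a reaction energy of -5.9 kcal/mol in electronic energy between the separate, relaxed molecules of the two sides at B3LYP/def2-SVP//B3LYP-D3(BJ)/def2-SVP in the gas phase. Then there is a reaction energy of -3.0 kcal/mol in electronic energy between the separate, relaxed molecules of the two sides at B3LYP/6-31G(d)//B3LYP-D3(BJ)/def2-SVP in the gas phase. The final entry in my notes is a reaction energy of 1.8 kcal/mol in electronic energy between the separate, relaxed molecules of the two sides at M06-2X/6-31G(d)//B3LYP-D3(BJ)/def2-SVP in the gas phase.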